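`COc1ccc([NH2+:1][BH3-:6])cc1.O=[C:7]=[O:2]`

In the amine borane, N1 carries a phenyl ring with a methoxy group on the ring carbon opposite to it, two hydrogens, H1 among them, and the boron B6. As drawn, N1 has a formal positive charge and B6 a formal negative charge, and B6 bears three hydrogens, H6 among them. In the partner, C7 stands between two oxygens, O2 being one of them, with a double bond to each. The reaction as drawn is `COc1ccc([NH2+:1][BH3-:6])cc1.O=[C:7]=[O:2]>>COc1ccc([NH:1][BH2:6])cc1.O=[CH:7][OH:2]`. The step drawn here, read from left to right, is a transfer of two hydrogens from an amine borane to carbon dioxide. Two bonds break, H1-N1 and B6-H6, and two bonds form, H1-O2 and H6-C7. Both hydrogens thus end on one carbon dioxide molecule, H6 on its carbon and H1 on its oxygen, and C7-O2 drops to a single bond. On the other side, N1 keeps its ring and one hydrogen and stays bonded to B6, which now bears two hydrogens, and the formal charges are gone. The saddle point and the minima on both sides were optimised at B3LYP-D3(BJ)/def2-SVP in gas phase, and each further level named here is a single point on those geometries. How high is the barrier of this step, what reaction energy does it carry, and how far do these numbers differ from level to level? Energies are given in electronic energy at B3LYP-D3(BJ)/def2-SVP in the gas phase, unless something else is named, and a barrier is counted from the separated molecules. For this step the calculation finds a barrier in electronic energy above the separated molecules at B3LYP-D3(BJ)/def2-SVP in the gas phase that comes to 13.7 kcal/mol. The step carries a -5.1 kcal/mol reaction energy in electronic energy between the separate, relaxed molecules of the two sides at B3LYP-D3(BJ)/def2-SVP in the gas phase. A first single point comes next. The step now has a barrier in electronic energy above the separated molecules at B3LYP/6-31G(d)//B3LYP-D3(BJ)/def2-SVP in the gas phase that comes to 19.9 kcal/mol. Its reaction energy appears as a -5.1 kcal/mol reaction energy in electronic energy between the separate, relaxed molecules of the two sides at B3LYP/6-31G(d)//B3LYP-D3(BJ)/def2-SVP in the gas phase. In electronic energy in the gas phase, the change from B3LYP-D3(BJ)/def2-SVP to B3LYP/6-31G(d)//B3LYP-D3(BJ)/def2-SVP raises the barrier, counted from the separated molecules, by 6.2 kcal/mol. A second single point comes next. The step now has a barrier in electronic energy above the separated molecules at ωB97X-D/6-311+G(d,p)//B3LYP-D3(BJ)/def2-SVP in the gas phase that comes to 20.1 kcal/mol. Its reaction energy appears as a -3.8 kcal/mol reaction energy in electronic energy between the separate, relaxed molecules of the two sides at ωB97X-D/6-311+G(d,p)//B3LYP-D3(BJ)/def2-SVP in the gas phase. In electronic energy in the gas phase, the change from B3LYP-D3(BJ)/def2-SVP to ωB97X-D/6-311+G(d,p)//B3LYP-D3(BJ)/def2-SVP raises the barrier, counted from the separated molecules, by 6.4 kcal/mol.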